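`CN1[CH2:9][C:5](c2ccc(Br)cc2)=[C:2](C)[CH2:3]1`

You can begin with the groups on and next to the reacting atoms, and you need nothing but the drawing. C3 and C9 are methylene carbons of the ring, and both are bonded to a nitrogen that carries a methyl group. C5 carries a bromophenyl group, with the bromine para to the bond to the ring, and C2 carries a methyl group. Here is the step as drawn: `CN1[CH2:9][C:5](c2ccc(Br)cc2)=[C:2](C)[CH2:3]1>>Cn1[cH:9][c:5](-c2ccc(Br)cc2)[c:2](C)[cH:3]1.[H][H]`. The step drawn here, read from left to right, is a loss of dihydrogen from a five-membered ring (a 1,4-elimination across the ring).

How is the ring of the reactant built? Start at the nitrogen and go round: you meet C9, C5, C2 and C3, and C3 is bonded to the nitrogen again. The one double bond of the ring joins C5 and C2, so neither of these two carbons bears a hydrogen. Where are the named hydrogens? H9 sits on C9 and H3 sits on C3, and each of these carbons also holds a second hydrogen that carries no label.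

Which bonds change? H9-C9 breaks, C3-H3 breaks, and H9-H3 forms, so the two hydrogens leave as one molecule of dihydrogen. In the ring, C9-C5 rises to a double bond, C2-C3 rises to a double bond, and C5-C2 drops to a single bond. What stays as drawn? You keep the methyl group on the nitrogen, the bromophenyl group on C5 and the methyl group on C2. What comes out is a pyrrole ring, in which C9 and C3 now bear one hydrogen each.

On geometries from B3LYP-D3(BJ)/def2-SVP throughout: electronic energies in the gas phase, with barriers from the reactant at its lowest located minimum. +0.8 kcal/mol: by so much this step's barrier moves from B3LYP-D3(BJ)/def2-SVP, 45.6 kcal/mol, to B3LYP-D3(BJ)/def2-TZVP, 46.4 kcal/mol. Its class, 149 steps computed alike, has a median of +0.9 kcal/mol for that change, with eight of ten from +0.3 kcal/mol to +1.7 kcal/mol: this step lies inside that span. Add the class's median to a barrier at B3LYP-D3(BJ)/def2-SVP: in eight of ten or more of these steps the sum lay within 0.8 kcal/mol of the barrier at B3LYP-D3(BJ)/def2-TZVP; on a next step of the class allow for as much. Tried on this step: 46.5 kcal/mol expected, 46.4 kcal/mol found at B3LYP-D3(BJ)/def2-TZVP: off by 0.1 kcal/mol, inside the allowance.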